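Note to self, start with the groups around the reacting atoms, straight off the drawing: `C1CC1[CH2:4][OH:3].C/[CH:9]=[N:6]/C>>C1CC1[CH:4]=[O:3].C[CH2:9][NH:6]C`. The step drawn here, read from left to right, is an uncatalysed transfer of two hydrogens from an alcohol to an imine.

The alcohol is `C1CC1[CH2:4][OH:3]`. This molecule holds one three-membered carbon ring. C4 is the carbinol carbon: it bears O3, H4, a second hydrogen with no label, and one carbon of the ring. O3 bears H3, the hydroxyl hydrogen. The ring stays out of the list of changing bonds, and so does the unnamed hydrogen on C4.

The imine is `C/[CH:9]=[N:6]/C`. C9 is the imine carbon: it bears a methyl group and one hydrogen, and it is joined to N6 by a double bond. N6 bears a methyl group of its own and has no hydrogen yet.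

So the two hydrogens to track are H4 on C4 and H3 on O3, and the atoms that receive them are C9 and N6. Carbon to carbon: H4-C4 breaks and H4-C9 forms. Oxygen to nitrogen: O3-H3 breaks and H3-N6 forms. C4-O3 rises to a double bond, and C9-N6 drops to a single bond.

New in the products: `[O:3]=[CH:4]C1CC1` is the aldehyde, with a carbon-oxygen double bond at C4, which now bears one hydrogen and the ring. `C[CH2:9][NH:6]C` is the secondary amine, where C9 now bears the former H4 as a second hydrogen and N6 now bears the former H3.

Electronic energies in the gas phase, barriers from the separated molecules; both levels on geometries from B3LYP-D3(BJ)/def2-SVP. The barrier of this step: 19.5 kcal/mol at B3LYP-D3(BJ)/def2-SVP; 24.6 kcal/mol at B3LYP-D3(BJ)/def2-TZVP; the move, +5.1 kcal/mol. Eight of ten of the 76 steps of its class computed alike show a move between +5.0 kcal/mol and +6.8 kcal/mol, with a median of +5.8 kcal/mol: this step lies inside that span. What to allow for on a next step of this class computed alike: 1.0 kcal/mol around the barrier at B3LYP-D3(BJ)/def2-SVP with the class's median added, as in eight of ten or more of these steps. For this step the sum is 25.3 kcal/mol and the barrier at B3LYP-D3(BJ)/def2-TZVP 24.6 kcal/mol: 0.7 kcal/mol apart, within the allowance; without the median added the miss is 5.1 kcal/mol; this step is itself among the 76 steps counted.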